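In `C=[C:1](/[N:2]=[N:5]/N)[C:6](C)=O`, C1 is a vinylic carbon that carries three things: a terminal methylene group, the acetyl carbon C6 and the nitrogen N2. N2 is doubly bonded to N5, and N5 bears an amino group. C6 holds a methyl group and the carbonyl oxygen. In the product `C=[C:1]=[N:2][N:5](N)[C:6](C)=O` the acetyl group stands on N5. The whole change reads `C=[C:1](/[N:2]=[N:5]/N)[C:6](C)=O>>C=[C:1]=[N:2][N:5](N)[C:6](C)=O`.

What the drawings demand can be listed bond by bond. C6-N5 forms. C6-C1 breaks. C1-N2 rises to a double bond, so that C1 ends up doubly bonded on both sides, to the methylene carbon and to N2. N2-N5 drops to a single bond. The acetyl group thus migrates from carbon to nitrogen across the C1-N2-N5 chain, and at the saddle point the reacting atoms C1, N2, N5 and C6 form a ring of four atoms. The saddle point and the minima on both sides of it were optimised at B3LYP-D3(BJ)/def2-SVP in the gas phase; every other level enters as a single point on those geometries.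

Two questions are open. How high is the barrier of this acyl shift? And how far does the answer depend on the level at which the energy is evaluated? A convention is needed for both: unless something else is named, an energy here is an electronic energy at B3LYP-D3(BJ)/def2-SVP in the gas phase, and a barrier is counted from the minimum at the reactant end of the path.

The shifts are taken up ahead of the absolute values. For the first single-point level, in electronic energy in the gas phase, the change from B3LYP-D3(BJ)/def2-SVP to B3LYP/def2-SVP//B3LYP-D3(BJ)/def2-SVP moves the barrier, counted from the minimum at the reactant end of the path, by 0.4 kcal/mol, which counts as about the same. For the second single-point level, in electronic energy in the gas phase, the change from B3LYP-D3(BJ)/def2-SVP to M06-2X/def2-TZVP//B3LYP-D3(BJ)/def2-SVP raises the barrier, counted from the minimum at the reactant end of the path, by 4.4 kcal/mol.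

What do the barriers themselves amount to, in the same order of levels? For this one saddle point, on the geometries optimised at B3LYP-D3(BJ)/def2-SVP, the saddle point's and those of the minima on both sides, the barrier in electronic energy above the minimum at the reactant end of the path in the gas phase comes to 66.3 kcal/mol at B3LYP-D3(BJ)/def2-SVP, 66.7 kcal/mol at B3LYP/def2-SVP and 70.7 kcal/mol at M06-2X/def2-TZVP.

There remains the energy balance between the two minima. The level of the geometries yields a reaction energy of 17.0 kcal/mol in electronic energy between the minima at the two ends of the path at B3LYP-D3(BJ)/def2-SVP in the gas phase. The first single-point level returns a reaction energy of 17.0 kcal/mol in electronic energy between the minima at the two ends of the path at B3LYP/def2-SVP//B3LYP-D3(BJ)/def2-SVP in the gas phase. The remaining level assigns the step a reaction energy of 16.4 kcal/mol in electronic energy between the minima at the two ends of the path at M06-2X/def2-TZVP//B3LYP-D3(BJ)/def2-SVP in the gas phase.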